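The methyl member: `C[C:1]1=[CH:11][C@H:6]2[CH2:10][CH2:9][C@@H:5]1[C:7](C#N)=[C:3]2C>>C[c:1]1[cH:5][c:7](C#N)[c:3](C)[cH:6][cH:11]1.[CH2:9]=[CH2:10]`. The cyano member: `C[C:3]1=[C:7](C#N)[C@H:5]2[C:1](C#N)=[CH:11][C@@H:6]1[CH2:10][CH2:9]2>>C[c:3]1[cH:6][cH:11][c:1](C#N)[cH:5][c:7]1C#N.[CH2:9]=[CH2:10]`. The pair shown is made of two reactions of a single class: each time, from left to right as drawn, a retro-Diels-Alder loss of an alkene from a bicyclooctadiene to an arene.

Same frame in the methyl member and the cyano member. The left-hand side is one molecule: a six-membered ring of C1, C11, C6, C3, C7 and C5, with double bonds drawn at C11-C1 and C7-C3, a cyano group on C7 and a methyl group on C3. C5 and C6 are also joined through the two-carbon bridge of C9 and C10. The right-hand side is two molecules: the arene, whose ring holds those six atoms, and the alkene made of C9 and C10.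

Gone on the right: C6-C10 and C5-C9, the two bonds that tie the bridge to the ring. C9-C10 rises to a double bond. In the arene ring, C6-C11, C6-C3, C1-C5 and C5-C7 gain double-bond character, and C11-C1 and C7-C3 are ring bonds of the arene.

The one group changed sits on C1: a methyl group in the methyl member, a cyano group in the cyano member. On the left-hand side, C1 is a double-bonded ring atom next to C5, the atom that loses C5-C9. On the right-hand side, the group is on the arene, on the carbon between C5 and C11.

The structures of reactants and products were optimised once, at B3LYP-D3(BJ)/def2-SVP, and their harmonic frequencies come from that level too; one definition serves both members: right-hand side less left-hand side, taken between the separate, relaxed molecules of the two sides; reaction energies are ranked with their signs, the more negative being the lower, and not ranked at 1.0 kcal/mol or less apart; what is compared throughout is the reaction energy at B3LYP-D3(BJ)/def2-SVP in the gas phase; free energy is meant at 298.15 K, with each molecule as an ideal gas at 1 atm; where one molecule becomes two, vibration is traded for the free motion of a further molecule, and the entropy so gained puts the reaction energy in free energy below the electronic one. The methyl member's reaction energy in electronic energy amounts to 3.9 kcal/mol, the cyano member's to 4.9 kcal/mol; neither is named as the lower, since 1.0 kcal/mol is too close to call. In free energy, -14.7 kcal/mol is computed as the reaction energy of the methyl member, -12.1 kcal/mol as that of the cyano member, so that the methyl member lies 2.6 kcal/mol lower. Subtracting the methyl member's reaction energy from the cyano member's gives the energy of a formal exchange: the cyano member's reaction forwards, the methyl member's backwards. From electronic energy to free energy, -18.6 kcal/mol is the shift of the methyl member's reaction energy and -17.0 kcal/mol that of the cyano member's; the difference reads +1.0 kcal/mol in electronic energy and +2.6 kcal/mol in free energy and so changes by 1.6 kcal/mol. For 74 counted pairs from 79 reactions of the class, the median sizes are 16.3 kcal/mol for the shift of a reaction energy and 0.2 kcal/mol for the change of a difference; in eight pairs out of ten the change stays at 0.7 kcal/mol or less; 34 pairs can be ranked in electronic energy, and in free energy the ranking is unchanged in 32, reversed in none and lost, as too close, in 2; this pair is one of the pairs counted for the class. If a further pair from the class is to be judged, take the difference as it stands in electronic energy and use that value in free energy: eight pairs out of ten stay within 0.7 kcal/mol; the lower member stays the lower in 32 of 34 pairs that can be ranked; for a single reaction energy the median shift is 16.3 kcal/mol: at least twice a difference's 0.2 kcal/mol; what is measured is the change of the kind of energy, not the error of the harmonic treatment. Held against that rule, this pair's difference changes by 1.6 kcal/mol, outside the rule's 0.7 kcal/mol; in electronic energy no lower member can be named, while in free energy the methyl member lies lower.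

How often such an estimate holds was counted on some computed cases of the class; for further cases it may hold less often.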